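`CO[C:5](=[CH2:2])/[CH:9]=[CH:4]/c1ccccc1.N#C[C:6]#[CH:1]`

On C5 of `[CH2:2]=[C:5](/[CH:9]=[CH:4]/c1ccccc1)OC` sits a methoxy group, with the methylene end C2 on one side and C9 on the other; C4, at the other end of the chain, carries a phenyl group. In `[CH:1]#[C:6]C#N` the cyano group sits on C6, and C1 is the terminal carbon bearing hydrogen. Drawn in full, the step is `CO[C:5](=[CH2:2])/[CH:9]=[CH:4]/c1ccccc1.N#C[C:6]#[CH:1]>>CO[C:5]1=[CH:9][C@@H:4](c2ccccc2)[CH:1]=[C:6](C#N)[CH2:2]1`. As drawn, from left to right, this step is a Diels-Alder reaction with an alkyne as the dienophile.

What has to change? C2-C6 and C4-C1 form, so a ring of six atoms closes in the product. C5-C9 rises to a double bond, C2-C5 and C9-C4 drop to single bonds, and C6-C1 drops from a triple to a double bond.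

What can be argued from these structures alone? The forecaster reasoned that the methoxy-bearing diene and the cyano-bearing alkyne would be a well-matched pair, with a barrier below that of a plain diene and alkyne. The forecaster thought that the drawn orientation, with C6 joining C2, would forfeit part of that lowering. It reasoned that the phenyl group would lose its conjugation as C4 turned tetrahedral. For the reaction energy, one would expect two pi bonds to be traded for two new carbon-carbon single bonds, and the forecaster reasoned that the weak second pi bond of the alkyne would make the exchange strongly favourable. It thought that the lost phenyl conjugation would trim that gain.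

Before any figure can mean anything, we have to know how it is counted. What follows is electronic energy at ωB97M-V/def2-TZVP on geometries from B3LYP-D3(BJ)/def2-SVP in the gas phase, with each barrier counted from the separated molecules, wherever nothing else is named. The saddle point then stands at a barrier that comes to 20.1 kcal/mol in electronic energy above the separated molecules at ωB97M-V/def2-TZVP//B3LYP-D3(BJ)/def2-SVP in the gas phase. Concerning the height of this climb, the blind forecast of 20.0 kcal/mol for the barrier in electronic energy above the separated molecules at ωB97M-V/def2-TZVP//B3LYP-D3(BJ)/def2-SVP in the gas phase proved 0.1 kcal/mol too low, which counts as a hit.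

Does that figure depend on the method chosen? Level after level on the same structures (the saddle point and the minima on both sides, from B3LYP-D3(BJ)/def2-SVP), the barrier in electronic energy above the separated molecules in the gas phase reads 15.1 kcal/mol at B3LYP-D3(BJ)/def2-SVP, 13.4 kcal/mol at B3LYP-D3(BJ)/6-31G(d), 18.8 kcal/mol at M06-2X/6-311+G(d,p), 14.2 kcal/mol at PBE0-D3(BJ)/def2-TZVP and 20.1 kcal/mol at ωB97M-V/def2-TZVP. How far does each method sit from the one that built the geometries? For the same functional on the other basis set, with B3LYP-D3(BJ)/def2-SVP as the reference, B3LYP-D3(BJ)/6-31G(d)//B3LYP-D3(BJ)/def2-SVP gives a barrier, counted from the separated molecules, that is 1.7 kcal/mol lower, in electronic energy in the gas phase. For the next functional in that row, with B3LYP-D3(BJ)/def2-SVP as the reference, M06-2X/6-311+G(d,p)//B3LYP-D3(BJ)/def2-SVP gives a barrier, counted from the separated molecules, that is 3.7 kcal/mol higher, in electronic energy in the gas phase. For the one after it, with B3LYP-D3(BJ)/def2-SVP as the reference, PBE0-D3(BJ)/def2-TZVP//B3LYP-D3(BJ)/def2-SVP moves the barrier, counted from the separated molecules, by no more than 0.9 kcal/mol, in electronic energy in the gas phase: the two values count as about the same.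

What of a surrounding solvent? The barrier, counted from the separated molecules, moves by 0.3 kcal/mol on the way from the gas phase into a conductor-like polarizable continuum model of acetonitrile, at B3LYP-D3(BJ)/def2-SVP, in electronic energy: the two values count as about the same. In the second model of that solvent, the barrier, counted from the separated molecules, moves by 0.0 kcal/mol on the way from the gas phase into the SMD (solvation model based on density) continuum model of acetonitrile, at B3LYP-D3(BJ)/def2-SVP, in electronic energy: the two values count as about the same. With a second solvent, the barrier, counted from the separated molecules, moves by 0.1 kcal/mol on the way from the gas phase into a conductor-like polarizable continuum model of toluene, at B3LYP-D3(BJ)/def2-SVP, in electronic energy: the two values count as about the same. To complete the check, the barrier, counted from the separated molecules, moves by 0.2 kcal/mol on the way from the gas phase into the SMD (solvation model based on density) continuum model of toluene, at B3LYP-D3(BJ)/def2-SVP, in electronic energy: the two values count as about the same.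

Where does the step lead? The path ends with a reaction energy that comes to -57.9 kcal/mol in electronic energy between the minima at the two ends of the path at ωB97M-V/def2-TZVP//B3LYP-D3(BJ)/def2-SVP in the gas phase. The same minima give a reaction energy that comes to -54.5 kcal/mol in electronic energy between the minima at the two ends of the path at B3LYP-D3(BJ)/def2-SVP in the gas phase. The step also has a reaction energy that comes to -65.2 kcal/mol in electronic energy between the separate, relaxed molecules of the two sides at ωB97M-V/def2-TZVP//B3LYP-D3(BJ)/def2-SVP in the gas phase. The blind forecast of -47.0 kcal/mol for the reaction energy in electronic energy between the separate, relaxed molecules of the two sides at ωB97M-V/def2-TZVP//B3LYP-D3(BJ)/def2-SVP in the gas phase proved 18.2 kcal/mol too high.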